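`CC[N+:1](=[CH2:9])[O-:5].C[C:7]#[C:6]C=O`

Before any numbers, I look at what sits on the reacting atoms. The nitrogen N1 carries an ethyl group and a formal plus charge, and it is bonded to both ends that will react: the methylene end C9 and the oxygen O5, which has a formal minus charge. On the other partner, the triple bond joins C7, which bears a methyl group, to C6, which bears the aldehyde group. Here is the whole step as drawn: `CC[N+:1](=[CH2:9])[O-:5].C[C:7]#[C:6]C=O>>CC[N:1]1[CH2:9][C:7](C)=[C:6](C=O)[O:5]1`. As drawn, from left to right, this step is a 1,3-dipolar cycloaddition of a nitrone to an alkyne.

Two bonds form, C9-C7 and O5-C6, and the product has a ring of five atoms: N1, C9, C7, C6 and O5. C9-N1 drops to a single bond, and C7-C6, drawn triple in the alkyne, is drawn double in the product. The saddle point and the minima on both sides were optimised at B3LYP-D3(BJ)/def2-SVP, and at that saddle point the reacting atoms form a ring of five atoms. Every other level is a single point on those same structures. Anyone planning this reaction has two questions. How high is the barrier at the geometry's own level, and what does each of the other levels give?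

Energies are given in electronic energy at B3LYP-D3(BJ)/def2-SVP in the gas phase, unless something else is named, and a barrier is counted from the separated molecules. On the optimised structures themselves, the calculation has a barrier above the separated molecules, in electronic energy at B3LYP-D3(BJ)/def2-SVP in the gas phase that comes to 4.4 kcal/mol. The first single point returns a barrier above the separated molecules, in electronic energy at B3LYP/6-31G(d)//B3LYP-D3(BJ)/def2-SVP in the gas phase that comes to 11.3 kcal/mol. The second returns a barrier above the separated molecules, in electronic energy at M06-2X/6-31G(d)//B3LYP-D3(BJ)/def2-SVP in the gas phase that comes to 7.2 kcal/mol. The third returns a barrier above the separated molecules, in electronic energy at M06-2X/def2-TZVP//B3LYP-D3(BJ)/def2-SVP in the gas phase that comes to 12.3 kcal/mol.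

And what separates the two ends of the path, reactants and product? At the geometry's own level, the answer is a reaction energy between the separate, relaxed molecules of the two sides, in electronic energy at B3LYP-D3(BJ)/def2-SVP in the gas phase that comes to -51.0 kcal/mol. The first single point brings a reaction energy between the separate, relaxed molecules of the two sides, in electronic energy at B3LYP/6-31G(d)//B3LYP-D3(BJ)/def2-SVP in the gas phase that comes to -46.2 kcal/mol. The second brings a reaction energy between the separate, relaxed molecules of the two sides, in electronic energy at M06-2X/6-31G(d)//B3LYP-D3(BJ)/def2-SVP in the gas phase that comes to -57.0 kcal/mol. The third brings a reaction energy between the separate, relaxed molecules of the two sides, in electronic energy at M06-2X/def2-TZVP//B3LYP-D3(BJ)/def2-SVP in the gas phase that comes to -48.3 kcal/mol.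

Back to the barrier, then: how far does each single point stand from the geometry's own level? In electronic energy in the gas phase, the change from B3LYP-D3(BJ)/def2-SVP to B3LYP/6-31G(d)//B3LYP-D3(BJ)/def2-SVP raises the barrier, counted from the separated molecules, by 6.9 kcal/mol. Next, in electronic energy in the gas phase, the change from B3LYP-D3(BJ)/def2-SVP to M06-2X/6-31G(d)//B3LYP-D3(BJ)/def2-SVP raises the barrier, counted from the separated molecules, by 2.8 kcal/mol. And for the third single point, in electronic energy in the gas phase, the change from B3LYP-D3(BJ)/def2-SVP to M06-2X/def2-TZVP//B3LYP-D3(BJ)/def2-SVP raises the barrier, counted from the separated molecules, by 7.9 kcal/mol.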